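The azide group of `[N-]=[N+]=Nc1cccc([N+](=O)[O-])c1` stands on a benzene ring that carries a nitro group in the meta position, and the alkyne `C#CC` has a methyl group on one end and a hydrogen on the other. The change as drawn is `O=[N+]([O-])c1cccc([N:6]=[N+:8]=[N-:9])c1.C[C:3]#[CH:1]>>C[c:3]1[n:9][n:8][n:6](-c2cccc([N+](=O)[O-])c2)[cH:1]1`. As drawn, from left to right, this step is a 1,3-dipolar cycloaddition of an azide to an alkyne. In this scheme N6 bears the aryl ring, C3 bears the methyl group and C1 bears the hydrogen. N6-C1 forms at one end of the azide and N9-C3 forms at the other, with N8 in the middle, so the two molecules become one. The product ring has five atoms, three of them nitrogen, and the aryl ring and the methyl group stay on it as substituents.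

The forecaster reasoned that the nitro group would make the azide a better electrophile. It expected only a weak polarisation between the two partners. The forecaster argued that both linear molecules would have to bend on the way to the saddle point. It thought that the stabilisation of the product ring would not yet be felt there. The forecaster reasoned that two pi bonds would be traded for two sigma bonds as the new ring appeared. It assumed that the remote nitro group would hardly alter the energy released.

For the numbers that come next, unless something else is named, an energy here is an electronic energy at ωB97M-V/def2-TZVP on geometries from B3LYP-D3(BJ)/def2-SVP in the gas phase, and a barrier is counted from the separated molecules. The calculation finds a barrier of 20.8 kcal/mol in electronic energy above the separated molecules at ωB97M-V/def2-TZVP//B3LYP-D3(BJ)/def2-SVP in the gas phase for the climb to the saddle point. On that height, the blind forecast of 25.0 kcal/mol for the barrier in electronic energy above the separated molecules at ωB97M-V/def2-TZVP//B3LYP-D3(BJ)/def2-SVP in the gas phase lies 4.2 kcal/mol over the calculated value.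

A barrier needs a starting point. The two partners also form a complex at the reactant end of the path, and that minimum is a zero of its own. From that minimum the count gives a barrier of 25.7 kcal/mol in electronic energy above the complex of the two partners at ωB97M-V/def2-TZVP//B3LYP-D3(BJ)/def2-SVP in the gas phase. Counted from the complex of the two partners the barrier in electronic energy at B3LYP-D3(BJ)/def2-SVP in the gas phase is 6.6 kcal/mol higher than counted from the separated molecules. Keep basis-set superposition in mind: with a double-zeta basis, partners that sit close use each other's basis functions, so the complex and the saddle point both come out a few kcal/mol too low relative to the separated molecules.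

Next the geometries stay fixed and the method for the energy changes. Across the methods, the barrier in electronic energy above the separated molecules in the gas phase, always with the saddle point and the minima on both sides as optimised at B3LYP-D3(BJ)/def2-SVP, comes to 14.9 kcal/mol at B3LYP-D3(BJ)/def2-SVP, 19.0 kcal/mol at M06-2X/6-31G(d), 23.4 kcal/mol at M06-2X/def2-TZVP and 20.8 kcal/mol at ωB97M-V/def2-TZVP. Going from B3LYP-D3(BJ)/def2-SVP to M06-2X/6-31G(d)//B3LYP-D3(BJ)/def2-SVP, in electronic energy in the gas phase, raises the barrier, counted from the separated molecules, by 4.1 kcal/mol. Likewise, going from B3LYP-D3(BJ)/def2-SVP to M06-2X/def2-TZVP//B3LYP-D3(BJ)/def2-SVP, in electronic energy in the gas phase, raises the barrier, counted from the separated molecules, by 8.5 kcal/mol.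

The continuum media come last. Going from the gas phase to a conductor-like polarizable continuum model of toluene at B3LYP-D3(BJ)/def2-SVP, in electronic energy, raises the barrier, counted from the separated molecules, by 1.2 kcal/mol, while going from the gas phase to the SMD (solvation model based on density) continuum model of toluene at B3LYP-D3(BJ)/def2-SVP, in electronic energy, moves the barrier, counted from the separated molecules, by 0.1 kcal/mol, which counts as about the same. Going from the gas phase to a conductor-like polarizable continuum model of acetonitrile at B3LYP-D3(BJ)/def2-SVP, in electronic energy, raises the barrier, counted from the separated molecules, by 2.0 kcal/mol, while going from the gas phase to the SMD (solvation model based on density) continuum model of acetonitrile at B3LYP-D3(BJ)/def2-SVP, in electronic energy, moves the barrier, counted from the separated molecules, by 0.9 kcal/mol, which counts as about the same.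

The path ends with a reaction energy of -64.9 kcal/mol in electronic energy between the minima at the two ends of the path at ωB97M-V/def2-TZVP//B3LYP-D3(BJ)/def2-SVP in the gas phase. The geometry's own method has a reaction energy of -62.6 kcal/mol in electronic energy between the minima at the two ends of the path at B3LYP-D3(BJ)/def2-SVP in the gas phase. The step has a reaction energy of -70.6 kcal/mol in electronic energy between the separate, relaxed molecules of the two sides at ωB97M-V/def2-TZVP//B3LYP-D3(BJ)/def2-SVP in the gas phase. The blind forecast of -60.0 kcal/mol for the reaction energy in electronic energy between the separate, relaxed molecules of the two sides at ωB97M-V/def2-TZVP//B3LYP-D3(BJ)/def2-SVP in the gas phase lies 10.6 kcal/mol over the calculated value.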